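What could the forecaster see? It had the structures, the bonds that change, the level and the medium, and it knew what was asked; it saw no number of the calculation. The step as drawn is `C/[N:4]=[C:7](c1ccncc1)/[CH:8]=[C:2](/C)[O:9][C:5](C)=O>>C[N:4](/[C:7](c1ccncc1)=[CH:8]\[C:2](C)=[O:9])[C:5](C)=O`.

The step drawn here, read from left to right, is a 1,5-shift of an acyl group from oxygen to nitrogen.

In the structure on the left, C5 of the acetyl group is bonded to O9, and O9 is bonded to C2. N4 carries a methyl group and is double-bonded to C7, which also bears the pyridine ring. C8 links C7 to C2, and C2 carries a methyl group. N4-C5 forms and O9-C5 breaks. As drawn, C7-C8 and C2-O9 each rise to a double bond, while N4-C7 and C8-C2 each drop to a single bond. The drawings leave open how high the barrier stands, how long the two bonds are at the saddle point and what that point looks like.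

The forecaster reasoned that N4 would add to C5 as the bond to O9 loosened. It reasoned that this nitrogen would be of moderate nucleophilicity and that the acetate carbonyl would be unactivated. The forecaster expected the free-energy barrier to stand a bit above the electronic one because the cyclic arrangement would lose floppy motion. The forecaster argued that forming and breaking bonds around a tetrahedral carbon would be of comparable length. The forecaster judged that the transition state would be central. It guessed a length for N4-C5 and a length for O9-C5 as well.

Energies have to be pinned down before anything else can be tested. Barriers are counted from the reactant at its lowest located minimum; unless something else is named they are given in free energy (harmonic, 1 M), in the gas phase, at ωB97M-V/def2-TZVP//B3LYP-D3(BJ)/def2-SVP. How do the two ends of the step compare? The calculation gives a reaction energy of -8.6 kcal/mol in free energy (harmonic, 1 M) between the separate, relaxed molecules of the two sides at ωB97M-V/def2-TZVP//B3LYP-D3(BJ)/def2-SVP in the gas phase. And the climb between them? Computed for this step is a barrier in free energy (harmonic, 1 M) above the reactant at its lowest located minimum at ωB97M-V/def2-TZVP//B3LYP-D3(BJ)/def2-SVP in the gas phase that comes to 12.2 kcal/mol. The blind forecast of 24.0 kcal/mol for the barrier in free energy (harmonic, 1 M) above the reactant at its lowest located minimum at ωB97M-V/def2-TZVP//B3LYP-D3(BJ)/def2-SVP in the gas phase was 11.8 kcal/mol too high.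

What kind of point stands at the top of that climb? The optimised structure has a single imaginary frequency of 295i cm-1. N4-C5 makes up 82% of the stretching of the two forming and breaking bonds in the imaginary mode, and O9-C5 makes up 18% of the stretching of the two forming and breaking bonds in the imaginary mode.

What does the new bond measure? The optimised path has an N4-C5 distance of 1.39 Å at the product end of the path and an N4-C5 distance of 1.86 Å at the transition state. The forecast of 1.95 Å for N4-C5 was 0.09 Å too long, which counts as a hit.

The bond that breaks needs the same two figures. Here the path holds an O9-C5 distance of 1.38 Å at the reactant end of the path and an O9-C5 distance of 1.54 Å at the transition state. The forecast of 1.90 Å for O9-C5 was 0.36 Å too long.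

Distances alone settle little, so a second measure has to be brought in. By bond order is meant the Wiberg bond order in the IAO basis, by charge the IAO charge, at B3LYP-D3(BJ)/def2-SVP. The saddle point has a bond order of 0.45 for N4-C5 at the transition state and a bond order of 0.70 for O9-C5. Along the chain of atoms linking N4 to O9, the calculation has a bond order of 1.20 for C7-C8 and a bond order of 1.22 for C2-O9. Beside them stand a bond order of 1.61 for N4-C7 and a bond order of 1.52 for C8-C2.

What do the atoms at the reacting centre carry? N4 has -0.28 e on N4 at the reactant end of the path and -0.19 e on N4 at the transition state. For O9 the figures are -0.33 e on O9 at the reactant end of the path and -0.36 e on O9 at the transition state. C5 has 0.54 e on C5 at the reactant end of the path and 0.51 e on C5 at the transition state.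

One question remains: how far has the step come at its saddle point? N4-C5 has made 38% of its change in bond order, and O9-C5 has made 29% of its change in bond order. On average the two forming and breaking bonds stand at 34% of their change in bond order, with a synchronicity of 0.86 at the transition state. The blind forecast that the transition state would be central does not hold: this is an early transition state.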